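Look at the groups on the reacting atoms in `Clc1cccc(C[S@@H+:6][SiH2-:2])c1>>Clc1cccc(C[S:6][SiH3:2])c1`. As drawn, from left to right, this step is a shift of a hydrogen from sulfur to silicon in the Lewis adduct of a silylene with a single thiol molecule, the second half of the insertion into the S-H bond, computed in the gas phase.

What do you see on the left? S6 has three partners: H6, Si2 and a methylene carbon. That methylene carbon is attached to a benzene ring, and the ring carries a chlorine atom meta to it. S6 bears the formal positive charge. And Si2? It also has three partners: S6 and two hydrogens of its own, distinct from H6. It bears the formal negative charge.

Now turn to the right. What kind of molecule stands there? You are looking at a neutral sulfide, with a silyl group on one side of the sulfur and the chlorinated benzyl group on the other. S6 has two partners, the methylene carbon and Si2, and it carries no formal charge. Si2 has four partners, S6 and three hydrogens, counting the former H6, and it carries no formal charge either. How many hydrogens remain on the sulfur? None.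

Which bond is new on the product side? Si2-H6 forms. Which one is gone? S6-H6 breaks.

The energies are electronic, in the gas phase; the geometries come from B3LYP-D3(BJ)/def2-SVP and stay the same at both levels; each reaction energy is taken between the reactant and the product, each at its lowest located minimum. From B3LYP-D3(BJ)/def2-SVP to ωB97M-V/def2-TZVP this step's reaction energy goes from -44.2 kcal/mol to -45.2 kcal/mol: the reaction energy shifts by -1.0 kcal/mol. For this class (141 counted steps), the shift has its median at -1.7 kcal/mol; -2.5 kcal/mol to -0.9 kcal/mol holds eight of ten; among those counted, this step lies inside that span. As to a further step of the class, take 1.7 kcal/mol off the value at B3LYP-D3(BJ)/def2-SVP, and the result estimates that step's reaction energy at ωB97M-V/def2-TZVP, allowing 0.8 kcal/mol (how far that span reaches from its median); such a margin covers the move from one level to the other and says nothing of the error left at the second. Worked on this step, -44.2 kcal/mol less 1.7 kcal/mol makes -45.9 kcal/mol; the calculation at ωB97M-V/def2-TZVP has -45.2 kcal/mol; the two values lie 0.7 kcal/mol apart, inside the margin; the rule aside, 1.0 kcal/mol separates the value at B3LYP-D3(BJ)/def2-SVP from the value at ωB97M-V/def2-TZVP.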